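`CO[C:9](C)=[C:3]=O.COC[CH:5]=[O:7]>>COC[C@@H:5]1[C@@:9](C)(OC)[C:3](=O)[O:7]1`

`CO[C:9](C)=[C:3]=O.C[CH:5]=[O:7]>>CO[C@@:9]1(C)[C:3](=O)[O:7][C@@H:5]1C`

Each of the two reactions drawn here, read from left to right, is a [2+2] cycloaddition of a ketene with a carbonyl compound to a beta-lactone.

The single change between the two structures stands on C5, the carbonyl carbon of the aldehyde: the methoxymethyl member carries a methoxymethyl group there, and the methyl member carries a methyl group. The ketene is the same molecule in both members. Its C9 bears a methoxy group and a methyl group and is doubly bonded to C3, which is doubly bonded in turn to its own oxygen. The aldehyde is methoxyacetaldehyde in the methoxymethyl member and acetaldehyde in the methyl member; in each, C5 bears one hydrogen and is doubly bonded to O7. In both reactions two bonds form, C9-C5 and C3-O7. No bond breaks as drawn. C9-C3 drops to a single bond, and C5-O7 drops to a single bond. C5 is itself a reacting atom, so the changed group stands directly on an atom that takes on a new bond; the ether oxygen of the methoxymethyl group lies further off, two bonds from C5. Each product is a four-membered ring of C3, C9, C5 and O7. In it, C3 keeps its outer oxygen as a carbonyl group, C9 holds the methoxy and methyl groups, and C5 holds its hydrogen and the changed group, with C9 and C5 drawn in a defined configuration.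

The energies in both media rest on the geometries optimised in the gas phase; at 1.0 kcal/mol or less a gap counts as too close to call; all barriers here are electronic energies from one level, B3LYP-D3(BJ)/def2-SVP; for either member a barrier is the height above the separated molecules. In the gas phase the calculation gives 9.7 kcal/mol for the methoxymethyl member and 10.8 kcal/mol for the methyl member; the methoxymethyl member's is the lower by 1.1 kcal/mol. For the methoxymethyl member the barrier in a conductor-like polarizable continuum model of toluene is 10.7 kcal/mol, for the methyl member it is 11.2 kcal/mol: 0.5 kcal/mol apart, and so too close to call. The change from the gas phase to the conductor-like model of toluene moves the methoxymethyl member's barrier by +1.0 kcal/mol and the methyl member's by +0.4 kcal/mol; the gap between the two, counted as the methyl member's barrier less the methoxymethyl member's, changes from +1.1 kcal/mol to +0.5 kcal/mol, by 0.6 kcal/mol. With 458 pairs of 356 reactions of this class counted, the sizes of the moves have these medians: 0.5 kcal/mol for a barrier, 0.3 kcal/mol for a gap; for eight of ten gaps the move is 0.7 kcal/mol or less; the order that is called in the gas phase, in 335 pairs, stands in the conductor-like model of toluene in 318, is turned round in none and is too close to call in 17; this pair is among those counted. Where a further pair of the class comes in, what the gap is in the gas phase serves as the estimate in the conductor-like model of toluene, and eight of ten stay within 0.7 kcal/mol of that; a barrier by itself moves by 0.5 kcal/mol in the median, more than a gap (0.3 kcal/mol) but less than twice as far; what is counted is what the change of medium does to a pair's gap, not the error of the continuum model. The gap of this pair moves by 0.6 kcal/mol, which lies within the 0.7 kcal/mol that covers eight cases of ten; the order of the two is called in the gas phase and too close to call in the conductor-like model of toluene.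

How often such an estimate holds was counted on some computed cases of the class; for further cases it may hold less often.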